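A: Here is the step: `C[C:9]1(C)[O:1][CH:2]=[C:4]1Oc1ccccc1>>C[C:9](C)=[C:4](Oc1ccccc1)[CH:2]=[O:1]`. Start with what is drawn. C9 carries two methyl groups and is bonded to O1 and C4, and those four bonds leave it with no hydrogen. C4 carries the phenoxy group and is double-bonded to C2. C2 carries one hydrogen and is bonded to O1.

B: And the ring?

A: The reactant has a ring of four atoms, one of them oxygen. As drawn, from left to right, this step is a four-electron ring opening of a 2H-oxete.

B: Which bonds change on the way to the product?

A: O1-C9 breaks. That is where the ring opens. C4-C9 rises to a double bond, O1-C2 rises to a double bond, and C2-C4 drops to a single bond.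

B: Does the phenoxy group move?

A: The drawing keeps it on C4, and the two methyl groups stay on C9. The product is an open chain with a carbonyl group at C2.

B: Then the open questions are about energy. How high is the pass between ring and chain? From which point is it counted? What happens to the figure when the level of theory changes?

A: The setting, unless another is named: electronic energy, ωB97M-V/def2-TZVP//B3LYP-D3(BJ)/def2-SVP, the gas phase; a barrier is measured from the reactant at its lowest located minimum. For this ring opening the calculation finds a barrier of 28.5 kcal/mol in electronic energy above the reactant at its lowest located minimum at ωB97M-V/def2-TZVP//B3LYP-D3(BJ)/def2-SVP in the gas phase.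

B: Is there a second starting point for the count?

A: Yes, the minimum at the reactant end of the path is a starting point of its own. The same saddle point carries a barrier of 28.6 kcal/mol in electronic energy above the minimum at the reactant end of the path at ωB97M-V/def2-TZVP//B3LYP-D3(BJ)/def2-SVP in the gas phase.

B: Keep the geometries and change the level. What comes out?

A: The barrier in electronic energy above the reactant at its lowest located minimum in the gas phase, always with the saddle point and the minima on both sides as optimised at B3LYP-D3(BJ)/def2-SVP, comes to 24.8 kcal/mol at B3LYP-D3(BJ)/def2-SVP, 25.1 kcal/mol at B3LYP/6-31G(d), 23.5 kcal/mol at B3LYP-D3(BJ)/6-31G(d), 30.8 kcal/mol at M06-2X/6-311+G(d,p) and 28.5 kcal/mol at ωB97M-V/def2-TZVP.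

B: And each of them taken against the level of the geometry itself?

A: Take the pair with the plain functional: from B3LYP-D3(BJ)/def2-SVP to B3LYP/6-31G(d)//B3LYP-D3(BJ)/def2-SVP the barrier, counted from the reactant at its lowest located minimum, moves by 0.3 kcal/mol, which counts as about the same; both barriers are in electronic energy in the gas phase. Beside it, from B3LYP-D3(BJ)/def2-SVP to B3LYP-D3(BJ)/6-31G(d)//B3LYP-D3(BJ)/def2-SVP the barrier, counted from the reactant at its lowest located minimum, falls by 1.3 kcal/mol; both barriers are in electronic energy in the gas phase. Then there is the third comparison: from B3LYP-D3(BJ)/def2-SVP to M06-2X/6-311+G(d,p)//B3LYP-D3(BJ)/def2-SVP the barrier, counted from the reactant at its lowest located minimum, rises by 6.0 kcal/mol; both barriers are in electronic energy in the gas phase.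

B: Where does the step lead?

A: The opening shows a reaction energy of -29.9 kcal/mol in electronic energy between the minima at the two ends of the path at B3LYP-D3(BJ)/def2-SVP in the gas phase. The path ends with a reaction energy of -25.1 kcal/mol in electronic energy between the minima at the two ends of the path at ωB97M-V/def2-TZVP//B3LYP-D3(BJ)/def2-SVP in the gas phase.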